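`C/[N:8]=[N+:7](\C)[N-:5]C(=O)C(F)(F)F.C[Se][CH:1]=[CH2:2]>>C[Se][C@@H:1]1[N:8](C)[N:7](C)[N:5](C(=O)C(F)(F)F)[CH2:2]1`

`C/[N:8]=[N+:7](\C)[N-:5]C(=O)C(F)(F)F.COC(=O)[CH:1]=[CH2:2]>>COC(=O)[C@H:1]1[N:8](C)[N:7](C)[N:5](C(=O)C(F)(F)F)[CH2:2]1`

One class holds both reactions shown: taken from left to right as drawn, either one is a 1,3-dipolar cycloaddition of an azimine to an alkene.

One change separates the two drawings: the group on C1 is methylseleno in the methylseleno member and methoxycarbonyl in the methoxycarbonyl member.

Left-hand side of each member: two separate molecules. One is the azimine, a chain of three nitrogens, N8, N7 and N5, with a methyl group on N8, a methyl group on N7 and a trifluoroacetyl group on N5. N8 and N7 share a double bond, N7 carries a formal plus charge and N5 a formal minus charge. The other molecule is the alkene, with a double bond between C1 and C2 and two hydrogens on C2.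

Right-hand side of each member: one molecule with no formal charges, built on a five-membered ring of C1, N8, N7, N5 and C2. Two new bonds close that ring: N8-C1 and N5-C2. N8-N7 drops to a single bond, and C1-C2 drops to a single bond. No bond breaks as drawn.

C1 is an atom whose bonds change, and the varied group sits directly on it on both sides. In the methylseleno member, selenium is the atom bonded to C1, and it carries the methyl group. In the methoxycarbonyl member, the carbonyl carbon is bonded to C1, and it carries the two oxygens, with the methyl group on the single-bonded one.

A reaction energy is, for both members, the difference between the separate, relaxed molecules of the two sides, left-hand side subtracted from right-hand side; a difference of 1.0 kcal/mol or less is too close to call; above that, the lower reaction energy is the more negative or less positive one; reactants and products keep the structures optimised at B3LYP-D3(BJ)/def2-SVP, at whichever level their energy is computed; neither the kind of energy nor the medium changes: each number is an electronic reaction energy in the gas phase.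

At B3LYP-D3(BJ)/def2-SVP the methylseleno member shows a reaction energy of -45.2 kcal/mol, the methoxycarbonyl member one of -43.7 kcal/mol; the methylseleno member's reaction energy is the lower of the two, by 1.5 kcal/mol.

The methylseleno member's reaction energy at ωB97M-V/def2-TZVP amounts to -45.0 kcal/mol, the methoxycarbonyl member's to -44.2 kcal/mol; the two differ by 0.8 kcal/mol: too close to call.

The difference, the methoxycarbonyl member's reaction energy less the methylseleno member's, is what a formal exchange would cost or give: the methoxycarbonyl member's reaction forwards together with the methylseleno member's backwards.

On going from B3LYP-D3(BJ)/def2-SVP to ωB97M-V/def2-TZVP the reaction energy of the methylseleno member shifts by +0.2 kcal/mol, the one of the methoxycarbonyl member by -0.5 kcal/mol; the difference between the two changes by 0.7 kcal/mol, from +1.5 kcal/mol to +0.8 kcal/mol.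

From 222 reactions of this class 300 pairs were formed and counted: 0.8 kcal/mol is the median size of a difference's change, 1.4 kcal/mol that of a reaction energy's shift; in eight pairs out of ten the change is 1.4 kcal/mol or less; for the 235 pairs that can be ranked at B3LYP-D3(BJ)/def2-SVP, the ranking at ωB97M-V/def2-TZVP is the same in 214, reversed in none and too close to call in 21; the pairs counted for the class include this pair.

On a further pair from this class, carry the difference at B3LYP-D3(BJ)/def2-SVP over unchanged; eight times out of ten the difference at ωB97M-V/def2-TZVP lies within 1.4 kcal/mol of that; of the 235 ranked pairs the ranking survives in 214; single reaction energies are shifted more, but less than twice as much: 1.4 kcal/mol against 0.8 kcal/mol in the median; the accuracy of either level is not what these counts test.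

Carried over unchanged, this pair's difference would be off by 0.7 kcal/mol, within the 1.4 kcal/mol allowed; the methylseleno member lies lower at B3LYP-D3(BJ)/def2-SVP, while at ωB97M-V/def2-TZVP no lower member can be named.

How often such an estimate holds was counted on some computed cases of the class; for further cases it may hold less often.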